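I start with what is drawn. The reactant is `C=N[C:4](=[O:8])[CH:3](O)[CH:1]=C`. C4 is a carbonyl carbon, doubly bonded to O8, and it carries the nitrogen of a methylene imine group. Next to it sits C3, which bears a hydroxyl group and a hydrogen. C3 also holds C1, the inner carbon of a vinyl group.

Now the product, `C=N[C:4]1([CH:1]=C)[O:8][CH:3]1O`. The vinyl group has left C3 and stands on C4. O8 now bridges C4 and C3, so a three-membered ring of C4, O8 and C3 is drawn. The hydroxyl group stays on C3, the imine nitrogen stays on C4.

I list the changes. C3-C1 breaks. C4-C1 forms. C3-O8 forms. C4-O8 drops to a single bond. The bond between C3 and C4 stays as it is. I commit to that: a vinyl shift from C3 to its neighbour C4, and an oxygen that closes onto the carbon left behind.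

At the saddle point the reacting atoms C1, C3, C4 and O8 form a ring of four atoms. The saddle point and the minima on both sides were optimised at B3LYP-D3(BJ)/def2-SVP. Every other level is a single point on those geometries.

What is open? How high is the barrier for this step? What does each of the other levels give for it? What is the price of the product against the reactant? By how much does each barrier differ from that of the geometry's own level?

I need a convention before any energy: unless something else is named, an energy here is an electronic energy at B3LYP-D3(BJ)/def2-SVP in the gas phase, and a barrier is counted from the minimum at the reactant end of the path.

Barriers come next. In the calculation, the barrier in electronic energy above the minimum at the reactant end of the path in the gas phase, always with the saddle point and the minima on both sides as optimised at B3LYP-D3(BJ)/def2-SVP, comes to 71.5 kcal/mol at B3LYP-D3(BJ)/def2-SVP, 71.8 kcal/mol at B3LYP/def2-SVP and 71.3 kcal/mol at M06-2X/def2-TZVP.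

Now the reaction energies. The geometry's own level yields a 20.0 kcal/mol reaction energy in electronic energy between the minima at the two ends of the path at B3LYP-D3(BJ)/def2-SVP in the gas phase. The second level brings a 19.7 kcal/mol reaction energy in electronic energy between the minima at the two ends of the path at B3LYP/def2-SVP//B3LYP-D3(BJ)/def2-SVP in the gas phase. The third level has a 16.3 kcal/mol reaction energy in electronic energy between the minima at the two ends of the path at M06-2X/def2-TZVP//B3LYP-D3(BJ)/def2-SVP in the gas phase.

Then the shifts, in the same order of levels. For the barrier, going from B3LYP-D3(BJ)/def2-SVP to B3LYP/def2-SVP//B3LYP-D3(BJ)/def2-SVP, in electronic energy in the gas phase, moves the barrier, counted from the minimum at the reactant end of the path, by 0.4 kcal/mol, which counts as about the same. And then, going from B3LYP-D3(BJ)/def2-SVP to M06-2X/def2-TZVP//B3LYP-D3(BJ)/def2-SVP, in electronic energy in the gas phase, moves the barrier, counted from the minimum at the reactant end of the path, by 0.1 kcal/mol, which counts as about the same.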